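I begin with what is drawn. The ethyl member is `CC[C:6](C)([O:3]C)[NH:8][CH3:9]`. C6 bears four groups: a methyl group, an ethyl group, the methoxy oxygen O3 and the nitrogen N8. N8 bears a hydrogen and the methyl carbon C9. The hydrogen member is `C[O:3][CH:6](C)[NH:8][CH3:9]`. Here C6 bears a hydrogen where the other has its ethyl group. Nothing else differs.

Now the bonds. C9-O3 forms. N8-C9 breaks. C6-O3 breaks. C6-N8 rises to a double bond. The whole step for the ethyl member is `CC[C:6](C)([O:3]C)[NH:8][CH3:9]>>C[O:3][CH3:9].[H]/[N:8]=[C:6](\C)CC`. The products are dimethyl ether and an imine. The reacting atoms C6, O3, C9 and N8 form a ring of four atoms at the transition state.

Where does the change sit? On C6 itself, an atom that gives up its bond to O3. I note that and move on.

What would one expect from the structures alone? The forecaster reasoned that C6 would carry partial positive charge at the transition state. It reasoned that an ethyl group would feed electron density to that carbon and steady the charge. The forecaster also thought that the imine from the ethyl member would be the more stable product. It argued that a carbon with four heavy groups would find relief once the bond to O3 gives. The forecaster expected the ethyl member to have the lower barrier, and it expected the gap to stay a matter of alkyl effects on one partly charged centre.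

I need energies now, and their convention comes with them: the level is B3LYP-D3/TZVP in the gas phase and the energies are given in electronic energy, unless something else is named; a barrier is counted from the reactant as the data set optimised it on its own. The energies are the RGD1 data set's own, at B3LYP-D3/TZVP; the set assigned each saddle point to its reaction with a trained classifier and reports no path followed from any of them at a DFT level; bond orders and charges are ours, at B3LYP-D3(BJ)/def2-SVP on the data set's geometries. On which member has which barrier: the blind forecast that the ethyl member would have the lower barrier holds: the barrier in electronic energy at B3LYP-D3/TZVP in the gas phase (above the reactant as the data set optimised it on its own) for the hydrogen member, 87.8 kcal/mol, is higher than that for the ethyl member, 85.9 kcal/mol. As for the size of the gap, the blind forecast of 4.0 kcal/mol for the gap by which the ethyl member would lie below the other, both barriers taken in electronic energy at B3LYP-D3/TZVP in the gas phase (above the reactant as the data set optimised it on its own), came out 2.1 kcal/mol too large. I write down the difference as the calculation has it: the barrier in electronic energy at B3LYP-D3/TZVP in the gas phase (above the reactant as the data set optimised it on its own) of the ethyl member lies 1.9 kcal/mol below that of the hydrogen member.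

Next I look at each transition state. A word on the quantities: the charges are IAO charges and the bond orders are of Wiberg's kind, in the IAO basis, at B3LYP-D3(BJ)/def2-SVP on the data set's geometries. On position, the transition state is central in both members. Then I go through what can be set side by side for the ring atoms, and the two members are about the same in the mean share of their change in bond order that the three forming and breaking bonds have made, the charge on C9, the charge on N8 and the synchronicity, all at the transition state.

The varied group sits on C6. I ask about that atom next. The computed charges say that the charge on C6 at the transition state of the ethyl member, 0.31 e, is more positive than that at the transition state of the hydrogen member, 0.18 e. Its partner in the breaking bond comes after that. The population analysis shows O3 with a charge of -0.37 e at the transition state of the ethyl member, and for the other backbone O3 with a charge of -0.35 e at the transition state of the hydrogen member.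

What remains is the product side of the two steps. There, the reaction energy in electronic energy at B3LYP-D3/TZVP in the gas phase (between the molecules of the two sides, each as the data set optimised it on its own) for the hydrogen member, 17.3 kcal/mol, is higher than that for the ethyl member, 13.7 kcal/mol.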